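In `CC(=O)c1ccc([C:8](=[O:2])/[CH:1]=[C:6](/C)[O:3][CH:7]=O)cc1>>CC(=O)c1ccc(/[C:8]([O:2][CH:7]=O)=[CH:1]/[C:6](C)=[O:3])cc1`, the formyl carbon C7 sits on O3, and O3 sits on C6, which also carries a methyl group. C6 is joined through C1, which bears one hydrogen, to C8. C8 carries the carbonyl oxygen O2 and an aryl ring with an acetyl group in the para position. The step drawn here, read from left to right, is a 1,5-shift of an acyl group between the two oxygens of an enol ester of a 1,3-dicarbonyl compound. O2-C7 forms and O3-C7 breaks. O2-C8 drops to a single bond and C1-C6 drops to a single bond, while C8-C1 rises to a double bond and C6-O3 rises to a double bond.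

The forecaster reasoned that a formyl carbon would be an easy target for addition. It expected a cost from partial tetrahedralization at C7 during the loss of its bond to O3. It thought that an enone oxygen would be only a moderate nucleophile. The forecaster concluded that these costs would outweigh the easy addition. The forecaster reasoned that the two sides would be close to mirror images. It expected aryl conjugation with the ketone at C8 on the left and with the enol ester double bond on the right to nearly cancel. The forecaster concluded that the product would lie slightly below the reactant because its aryl-conjugated enol ester would be the more extended conjugated framework.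

Energies are given in electronic energy at ωB97M-V/def2-TZVP//B3LYP-D3(BJ)/def2-SVP in the gas phase, unless something else is named, and a barrier is counted from the reactant at its lowest located minimum. The calculation finds an 11.6 kcal/mol barrier in electronic energy above the reactant at its lowest located minimum at ωB97M-V/def2-TZVP//B3LYP-D3(BJ)/def2-SVP in the gas phase. The blind forecast of 27.0 kcal/mol for the barrier in electronic energy above the reactant at its lowest located minimum at ωB97M-V/def2-TZVP//B3LYP-D3(BJ)/def2-SVP in the gas phase came out 15.4 kcal/mol too high. The minimum at the reactant end of the path is a starting point of its own, and from it the count comes to an 11.6 kcal/mol barrier in electronic energy above the minimum at the reactant end of the path at ωB97M-V/def2-TZVP//B3LYP-D3(BJ)/def2-SVP in the gas phase.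

The same geometries can be taken through other levels: the barrier in electronic energy above the reactant at its lowest located minimum in the gas phase, always with the saddle point and the minima on both sides as optimised at B3LYP-D3(BJ)/def2-SVP, comes to 10.3 kcal/mol at B3LYP-D3(BJ)/def2-SVP, 9.7 kcal/mol at B3LYP-D3(BJ)/6-31G(d), 9.8 kcal/mol at B3LYP-D3(BJ)/def2-TZVP, 9.5 kcal/mol at PBE0-D3(BJ)/def2-SVP and 11.6 kcal/mol at ωB97M-V/def2-TZVP. Set against the level of the geometries, in electronic energy in the gas phase, the change from B3LYP-D3(BJ)/def2-SVP to B3LYP-D3(BJ)/6-31G(d)//B3LYP-D3(BJ)/def2-SVP moves the barrier, counted from the reactant at its lowest located minimum, by 0.6 kcal/mol, which counts as about the same. With a second basis set, in electronic energy in the gas phase, the change from B3LYP-D3(BJ)/def2-SVP to B3LYP-D3(BJ)/def2-TZVP//B3LYP-D3(BJ)/def2-SVP moves the barrier, counted from the reactant at its lowest located minimum, by 0.5 kcal/mol, which counts as about the same. With another functional, in electronic energy in the gas phase, the change from B3LYP-D3(BJ)/def2-SVP to PBE0-D3(BJ)/def2-SVP//B3LYP-D3(BJ)/def2-SVP moves the barrier, counted from the reactant at its lowest located minimum, by 0.9 kcal/mol, which counts as about the same.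

The path ends with a 0.4 kcal/mol reaction energy in electronic energy between the minima at the two ends of the path at ωB97M-V/def2-TZVP//B3LYP-D3(BJ)/def2-SVP in the gas phase. The geometry's own level has a 0.1 kcal/mol reaction energy in electronic energy between the minima at the two ends of the path at B3LYP-D3(BJ)/def2-SVP in the gas phase. The step shows a 0.3 kcal/mol reaction energy in electronic energy between the separate, relaxed molecules of the two sides at ωB97M-V/def2-TZVP//B3LYP-D3(BJ)/def2-SVP in the gas phase. The blind forecast of -1.0 kcal/mol for the reaction energy in electronic energy between the separate, relaxed molecules of the two sides at ωB97M-V/def2-TZVP//B3LYP-D3(BJ)/def2-SVP in the gas phase came out 1.3 kcal/mol too low, which counts as a hit.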